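`O=[C:2]1[CH2:4][CH2:7][C@H:9]1F`

Two ring bonds have to go, C9-C7 and C4-C2. On the drawing, C2 is the carbonyl carbon, C9 is the ring carbon that carries the fluorine, and C4 and C7 are the two methylene carbons. Nothing new has to be joined between atoms that are apart in the ring. C9-C2 rises to a double bond, and C7-C4 rises to a double bond. The four-membered ring of `O=[C:2]1[CH2:4][CH2:7][C@H:9]1F` thus opens into two molecules. One is `O=[C:2]=[CH:9]F`, where C2 holds the oxygen and C9 holds the fluorine and a hydrogen. The other is `C=C`, built from the two methylene carbons. As drawn, from left to right, this step is a [2+2] cycloreversion of a cyclobutanone to a ketene and an alkene.

Reading this as someone who makes molecules, I want a height for that step. How high is the saddle point between the ring and the two molecules? And how far does that height depend on the level chosen? The saddle point and the minima on both sides were optimised at B3LYP-D3(BJ)/def2-SVP, and every other level here is a single point on those structures. One convention for what comes next: barriers are counted from the reactant at its lowest located minimum; unless something else is named they are given in electronic energy, in the gas phase, at B3LYP-D3(BJ)/def2-SVP.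

Take the differences between levels ahead of the barriers themselves. What does the dispersion term do on its own? At B3LYP-D3(BJ)/def2-SVP, in electronic energy, the D3(BJ) dispersion term moves the barrier, counted from the reactant at its lowest located minimum, by 0.5 kcal/mol, which counts as about the same. What happens at the next level in the series? Going from B3LYP-D3(BJ)/def2-SVP to M06-2X/def2-TZVP//B3LYP-D3(BJ)/def2-SVP, in electronic energy in the gas phase, raises the barrier, counted from the reactant at its lowest located minimum, by 3.7 kcal/mol. And at the last one? Going from B3LYP-D3(BJ)/def2-SVP to PBE0-D3(BJ)/def2-TZVP//B3LYP-D3(BJ)/def2-SVP, in electronic energy in the gas phase, raises the barrier, counted from the reactant at its lowest located minimum, by 3.3 kcal/mol.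

Now the heights, in the same order. On the level that supplied the structures, the ring faces a barrier in electronic energy above the reactant at its lowest located minimum at B3LYP-D3(BJ)/def2-SVP in the gas phase that comes to 53.4 kcal/mol. Next in line stands a barrier in electronic energy above the reactant at its lowest located minimum at B3LYP/def2-SVP//B3LYP-D3(BJ)/def2-SVP in the gas phase that comes to 53.9 kcal/mol. The third level assigns the same ring-opening a barrier in electronic energy above the reactant at its lowest located minimum at M06-2X/def2-TZVP//B3LYP-D3(BJ)/def2-SVP in the gas phase that comes to 57.1 kcal/mol. The fourth level gives it a barrier in electronic energy above the reactant at its lowest located minimum at PBE0-D3(BJ)/def2-TZVP//B3LYP-D3(BJ)/def2-SVP in the gas phase that comes to 56.7 kcal/mol.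

What about the far side of the saddle point, once the two molecules have parted? For the level of the structures, the calculation finds a reaction energy of 43.5 kcal/mol in electronic energy between the separate, relaxed molecules of the two sides at B3LYP-D3(BJ)/def2-SVP in the gas phase. Next in line stands a reaction energy of 39.9 kcal/mol in electronic energy between the separate, relaxed molecules of the two sides at B3LYP/def2-SVP//B3LYP-D3(BJ)/def2-SVP in the gas phase. The third level assigns the step a reaction energy of 42.5 kcal/mol in electronic energy between the separate, relaxed molecules of the two sides at M06-2X/def2-TZVP//B3LYP-D3(BJ)/def2-SVP in the gas phase. The fourth level closes the series with a reaction energy of 48.3 kcal/mol in electronic energy between the separate, relaxed molecules of the two sides at PBE0-D3(BJ)/def2-TZVP//B3LYP-D3(BJ)/def2-SVP in the gas phase.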